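`C[C@@:1]12CC[C@@H:4]([N:6]=[N:5]1)[N:8]=[N:7]2>>C[C:1]1=[N:5][N:6]=[CH:4]CC1.[N:8]#[N:7]`

`C[C@:1]12C[C@@H]([N+](=O)[O-])[C@H:4]([N:6]=[N:5]1)[N:8]=[N:7]2>>C[C:1]1=[N:5][N:6]=[CH:4][C@H]([N+](=O)[O-])C1.[N:8]#[N:7]`

Read from left to right, both reactions drawn here are of one class: each is a retro-Diels-Alder loss of dinitrogen from the bridged adduct of an azine and an alkene or allene.

One swap separates the two structures: on one carbon of the saturated bridge, the nitro member carries a nitro group where the hydrogen member has a hydrogen. The rest of the skeleton is the same, so one description covers both. The reactant is a bicycle with bridgeheads C1 and C4, linked by three two-atom bridges. One bridge is the carbon pair, one is N5 and N6 joined by a double bond, and one is N7 and N8 joined by a double bond. C1 carries a methyl group and C4 a hydrogen. In both members, C1-N7 and N8-C4 break. C1-N5 rises to a double bond, and so does C4-N6. N6-N5 drops to a single bond, and N7-N8 rises to a triple bond. The nitro group's carbon is bonded directly to C4, an atom that loses a bond, and it keeps all of its own bonds. A methylene group stands between that carbon and C1. Two products leave each reaction: dinitrogen from N7 and N8, and a six-membered ring made of C1, N5, N6, C4 and the two bridge carbons. The methyl group stays on C1, and the nitro group stays on its carbon.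

Either member's barrier starts from the reactant at its lowest located minimum; the kind of energy and the medium stay the same throughout: electronic energy, in the gas phase; both levels use one set of geometries, optimised at B3LYP-D3(BJ)/def2-SVP; a gap is called only where it is larger than 1.0 kcal/mol.

For the hydrogen member the barrier at B3LYP-D3(BJ)/def2-SVP is 9.8 kcal/mol, for the nitro member it is 8.3 kcal/mol: the nitro member has the lower barrier, by 1.5 kcal/mol.

At B3LYP-D3(BJ)/def2-TZVP one finds a barrier of 8.6 kcal/mol for the hydrogen member and of 7.3 kcal/mol for the nitro member: the nitro member has the lower barrier, by 1.3 kcal/mol.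

Going from B3LYP-D3(BJ)/def2-SVP to B3LYP-D3(BJ)/def2-TZVP, the barrier of the hydrogen member moves by -1.2 kcal/mol, that of the nitro member by -1.0 kcal/mol: the gap (the nitro member's barrier less the hydrogen member's) goes from -1.5 kcal/mol to -1.3 kcal/mol and so moves by 0.2 kcal/mol.

Among 416 counted pairs that 385 reactions of the class form, by size, the median move is 1.3 kcal/mol for a barrier and 0.1 kcal/mol for a gap, and eight gaps of ten move by 0.3 kcal/mol or less; 71 of the pairs have a gap that is called at B3LYP-D3(BJ)/def2-SVP: at B3LYP-D3(BJ)/def2-TZVP the order is kept in 55 of these, turned round in none and too close to call in 16; the class's count takes in this pair too.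

Turning to a further pair of the class, the estimate of the gap at B3LYP-D3(BJ)/def2-TZVP is the gap at B3LYP-D3(BJ)/def2-SVP, to within 0.3 kcal/mol in eight cases of ten; the barriers themselves move at least twice as far: 1.3 kcal/mol in the median against 0.1 kcal/mol; the 0.3 kcal/mol comes from the spread of the gaps' moves and says nothing of the error of either level.

With 0.2 kcal/mol, the move of this pair's gap lies within the allowance of 0.3 kcal/mol; and the order stands: the lower barrier is the nitro member's at B3LYP-D3(BJ)/def2-SVP and at B3LYP-D3(BJ)/def2-TZVP.

How often such an estimate holds was counted on some computed cases of the class; for further cases it may hold less often.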